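Student: How do two hydrogens get from this ring onto the alkene, and what does that crossing cost?

Tutor: Do both hydrogens move in a single passage, and where on that passage does the energy peak? Start from the drawing: `F[C:7]1=[CH:10][CH2:3][CH2:13][CH:12]=[CH:5]1.N#C/[CH:1]=[CH:11]/C#N>>F[c:7]1[cH:10][cH:3][cH:13][cH:12][cH:5]1.N#C[CH2:1][CH2:11]C#N`.

As drawn, from left to right, this step is a transfer of two hydrogens from a dihydroarene to an alkene, drawn as one step.

Partner A is `F[C:7]1=[CH:10][CH2:3][CH2:13][CH:12]=[CH:5]1`, which bears C3, C5, H13, C7, H3, C10, C12 and C13, and partner B is `N#C/[CH:1]=[CH:11]/C#N`, which bears C1 and C11. Partner A is a six-membered ring. Its double bonds are C7-C10 and C12-C5, C3 carries H3, C13 carries H13, and those two carbons are bonded to each other. The fluorine stands on C7, and C10 lies between C7 and C3. In partner B, C1 and C11 each bear a cyano group.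

Two bonds must break, H3-C3 and C13-H13, and two must form, H3-C1 and H13-C11. C1-C11 drops to a single bond, and the ring ends as a benzene ring carrying fluorine. The fluorine is nearer to C3 than to C13 around the ring: do the two hydrogens stand alike at the top of the path?

Bond orders are Wiberg bond orders in the IAO basis and charges are IAO charges, at B3LYP-D3(BJ)/def2-SVP. Along the path the bonds change in one stage, and along the path H3-C1 and H13-C11 change together. The optimised structure has lengths of 1.44 Å for H3-C1 and 1.53 Å for H13-C11 and 1.32 Å for H3-C3 and 1.26 Å for C13-H13 at the transition state. The two breaking bonds start from an H3-C3 distance of 1.11 Å at the reactant end of the path and a C13-H13 distance of 1.10 Å. The two forming bonds end at an H3-C1 distance of 1.10 Å at the product end of the path and an H13-C11 distance of 1.10 Å.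

Now the bond orders: the bond order of H3-C3 at the transition state, 0.52, is smaller than that of C13-H13, 0.59, and the bond order of H3-C1 at the transition state, 0.39, is larger than that of H13-C11, 0.31. How far has the whole set come? The four forming and breaking bonds have made 40% of their change in bond order on average at the transition state. The same structure carries a synchronicity of 0.94 at the transition state. Where does that place it between the two ends? The saddle point is early.

Which partner gives electrons? Partner A has given up 0.30 e of charge at the transition state, and partner B has taken up 0.30 e of charge at the transition state. On the receiving side, C1 carries a charge of -0.12 e on C1 at the reactant end of the path and a charge of -0.22 e on C1 at the transition state.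

How high is the pass? What follows is electronic energy at ωB97M-V/def2-TZVP on geometries from B3LYP-D3(BJ)/def2-SVP in the gas phase wherever nothing else is named, with each barrier counted from the separated molecules. The calculation gives a barrier of 30.2 kcal/mol in electronic energy above the separated molecules at ωB97M-V/def2-TZVP//B3LYP-D3(BJ)/def2-SVP in the gas phase.

What does it cost to bend each partner into shape? The electronic distortion energy of partner B at B3LYP-D3(BJ)/def2-SVP in the gas phase, 12.2 kcal/mol, is smaller than that of partner A, 32.4 kcal/mol. Once the two distorted partners meet, they show an electronic interaction energy of -25.4 kcal/mol between the two distorted partners at the transition state at B3LYP-D3(BJ)/def2-SVP in the gas phase.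

And where does the step end? The computed value is a -39.4 kcal/mol reaction energy in electronic energy between the separate, relaxed molecules of the two sides at ωB97M-V/def2-TZVP//B3LYP-D3(BJ)/def2-SVP in the gas phase.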